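In `Br[C:7]([CH:3]=[CH2:1])=[CH2:5].c1coc([CH:6]=[O:4])n1>>Br[C:7]1=[CH:3][CH2:1][C@@H:6](c2ncco2)[O:4][CH2:5]1`, two bonds have to be made: C1-C6 and C5-O4. Nothing is cut outright. The double bonds give way: C6-O4 drops to a single bond, C1-C3 drops to a single bond, C7-C5 drops to a single bond, and C3-C7 rises to a double bond. The ring we draw in the product has six atoms, C1, C3, C7, C5, O4 and C6, with bromine on C7 and the oxazole ring on C6. At the transition state the reacting atoms form a ring of six atoms, and its shape is endo.

The step drawn here, read from left to right, is a hetero-Diels-Alder reaction of a diene with a heterodienophile.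

So what do we write on the board when a colleague asks for the barrier of this step? How high is it, and does that height stay put when we change the kind of energy we quote, or the level we quote it at?

Unless something else is named, barriers are counted from the separated molecules and given in electronic energy, in the gas phase, at ωB97M-V/def2-TZVP//B3LYP-D3(BJ)/def2-SVP. Let us start from there: the calculation finds a 23.6 kcal/mol barrier above the separated molecules, in electronic energy at ωB97M-V/def2-TZVP//B3LYP-D3(BJ)/def2-SVP in the gas phase.

Now we walk through the kinds of energy, one at a time, for this same saddle point. Our next entry is a 25.3 kcal/mol barrier above the separated molecules, in electronic energy with zero-point energy at ωB97M-V/def2-TZVP//B3LYP-D3(BJ)/def2-SVP in the gas phase. Then comes a 24.5 kcal/mol barrier above the separated molecules, in enthalpy at ωB97M-V/def2-TZVP//B3LYP-D3(BJ)/def2-SVP in the gas phase. Moving on to free energy, we write down a 38.5 kcal/mol barrier above the separated molecules, in free energy (harmonic, 1 atm) at ωB97M-V/def2-TZVP//B3LYP-D3(BJ)/def2-SVP in the gas phase.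

The treatment after Grimme gives each vibration an entropy lying between that of a harmonic oscillator and that of a free rotor, nearer the rotor the softer the vibration, while zero-point energy and enthalpy stay harmonic. With that treatment the saddle point stands at a 39.4 kcal/mol barrier above the separated molecules, in free energy (low modes after Grimme, 1 atm) at ωB97M-V/def2-TZVP//B3LYP-D3(BJ)/def2-SVP in the gas phase.

The standard state is the remaining switch on our list. Changing it brings us to a 36.6 kcal/mol barrier above the separated molecules, in free energy (harmonic, 1 M) at ωB97M-V/def2-TZVP//B3LYP-D3(BJ)/def2-SVP in the gas phase. Its partner under the Grimme treatment is a 37.5 kcal/mol barrier above the separated molecules, in free energy (low modes after Grimme, 1 M) at ωB97M-V/def2-TZVP//B3LYP-D3(BJ)/def2-SVP in the gas phase.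

Now we keep the geometries and the kind of energy, and change the method instead. On the geometries optimised at B3LYP-D3(BJ)/def2-SVP, the saddle point's and those of the minima on both sides, the barrier in electronic energy above the separated molecules in the gas phase comes to 18.6 kcal/mol at B3LYP-D3(BJ)/def2-SVP, 22.4 kcal/mol at B3LYP-D3(BJ)/def2-TZVP, 19.9 kcal/mol at M06-2X/6-31G(d), 19.2 kcal/mol at PBE0-D3(BJ)/def2-TZVP and 23.6 kcal/mol at ωB97M-V/def2-TZVP.

Let us set these against the level that produced the geometries. Taking them in turn, with B3LYP-D3(BJ)/def2-SVP as the reference, B3LYP-D3(BJ)/def2-TZVP//B3LYP-D3(BJ)/def2-SVP gives a barrier, counted from the separated molecules, that is 3.8 kcal/mol higher, in electronic energy in the gas phase. Next, with B3LYP-D3(BJ)/def2-SVP as the reference, M06-2X/6-31G(d)//B3LYP-D3(BJ)/def2-SVP gives a barrier, counted from the separated molecules, that is 1.3 kcal/mol higher, in electronic energy in the gas phase. And then, with B3LYP-D3(BJ)/def2-SVP as the reference, PBE0-D3(BJ)/def2-TZVP//B3LYP-D3(BJ)/def2-SVP moves the barrier, counted from the separated molecules, by no more than 0.6 kcal/mol, in electronic energy in the gas phase: the two values count as about the same.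

Where does the step lead? It ends at `BrC1=CC[C@@H](c2ncco2)OC1`.

The path has a reaction energy that comes to -22.5 kcal/mol between the minima at the two ends of the path, in electronic energy at B3LYP-D3(BJ)/def2-SVP in the gas phase.

The step shows a reaction energy that comes to -25.9 kcal/mol between the minima at the two ends of the path, in electronic energy at ωB97M-V/def2-TZVP//B3LYP-D3(BJ)/def2-SVP in the gas phase.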